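Look at the step as drawn, `O=[C:8]1[CH2:9][C:2](c2ccccn2)=[C:3](C(F)(F)F)[CH2:6][O:5]1>>O=[C:8]=[O:5].FC(F)(F)[C:3]([C:2](c1ccccn1)=[CH2:9])=[CH2:6]`, and name what has to break: C9-C8 and C6-O5. The step drawn here, read from left to right, is a retro-hetero-Diels-Alder loss of carbon dioxide from a 3,6-dihydro-2-pyranone to a diene.

Which molecule do you start from? Just one, `O=[C:8]1[CH2:9][C:2](c2ccccn2)=[C:3](C(F)(F)F)[CH2:6][O:5]1`. Its pyranone ring has six members, five carbons and one oxygen. Walk it from the carbonyl carbon: C8 carries the exocyclic oxygen and is bonded to O5 and to the methylene carbon C9; C9 is bonded to C2; C2 is double-bonded to C3; C3 is bonded to the methylene carbon C6, and C6 is bonded to O5. What sits on that double bond? C2 bears a pyridine ring, joined through the ring carbon next to the nitrogen, and C3 bears the trifluoromethyl group.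

And on the right? You have two separate molecules. One is carbon dioxide, `O=[C:8]=[O:5]`, made up of C8, O5 and the carbonyl oxygen. The other is the diene `[CH2:9]=[C:2]([C:3](=[CH2:6])C(F)(F)F)c1ccccn1`, which holds C9, C2, C3 and C6 as a chain of four carbons, with C9 and C6 as its methylene ends.

Which bonds are new? No two atoms are bonded on the product side that were unbonded in the reactant. What you find are changes of order between atoms already joined: C9-C2 rises to a double bond, C3-C6 rises to a double bond, O5-C8 rises to a double bond, and C2-C3 drops to a single bond.

One set of geometries, optimised at B3LYP-D3(BJ)/def2-SVP, serves both levels; a reaction energy is the difference between the separate, relaxed molecules of the two sides; the comparison is of electronic energies in the gas phase. The reaction energy of this step is -0.2 kcal/mol at B3LYP/def2-SVP, 4.2 kcal/mol at B3LYP-D3(BJ)/def2-SVP; that is a shift of +4.4 kcal/mol; the two levels give the reaction energy opposite signs. Over 492 counted steps of this class, the median shift is +4.3 kcal/mol and eight of ten fall between +3.6 kcal/mol and +5.9 kcal/mol; this step is among those counted and lies inside that span. As to a further step of the class, the estimate of the reaction energy at B3LYP-D3(BJ)/def2-SVP is the value at B3LYP/def2-SVP plus 4.3 kcal/mol, usually to within 1.6 kcal/mol, as far as that span reaches from the median; the margin is on the shift between the two levels alone, not on how accurate either level is. For this step the rule yields -0.2 kcal/mol plus 4.3 kcal/mol, that is 4.1 kcal/mol, against 4.2 kcal/mol at B3LYP-D3(BJ)/def2-SVP; 0.1 kcal/mol apart, inside the margin.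

How often such an estimate holds was counted on some computed cases of the class; for further cases it may hold less often.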